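Two bonds have to be made or broken in the drawn reaction `CN(C)[C:5](=[S:7])[O:2][CH2:9]/[CH:1]=[CH:3]/C1CC1>>CN(C)[C:5]([S:7][C@H:3](C1CC1)[CH:1]=[CH2:9])=[O:2]`: S7-C3 forms and O2-C9 breaks. As drawn, from left to right, this step is a [3,3] rearrangement of an O-allylic thiono compound to the S-allylic thiolo compound, drawn as one step. On the left, C5 carries S7 through a double bond, O2 through a single bond, and a nitrogen with two methyl groups. O2 continues to the methylene carbon C9, C9 is joined to C1, and C1 is joined by a double bond to C3, which bears the cyclopropyl ring, a ring of three carbons. On the right, S7 stands on C3, C3 still bears the cyclopropyl ring, and C9 has become the terminal methylene carbon of a vinyl group. The drawn structures show further changes of bond. C5-O2 rises to a double bond, and S7-C5 drops to a single bond. C9-C1 rises to a double bond, and C1-C3 drops to a single bond. S7, C5, O2, C9, C1 and C3 are the reacting atoms, and at the transition state they form a ring of six atoms with a chair shape.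

Energies and bond orders enter from here on. What follows is electronic energy at B3LYP-D3(BJ)/def2-SVP in the gas phase, with each barrier counted from the minimum at the reactant end of the path, wherever nothing else is named. The bond orders are of Wiberg's kind, in the IAO basis. Along the path, the two bonds to watch are S7-C3 and O2-C9: once 1% of the stretch of the path in which the bonds change lies behind, the electronic energy at B3LYP-D3(BJ)/def2-SVP in the gas phase has come to 16.8 kcal/mol above the minimum at the reactant end of the path; S7-C3 measures 2.83 Å (bond order 0.05), O2-C9 measures 1.51 Å (0.83). Where does the transition state lie? 31% of the stretch of the path in which the bonds change lies before the transition state. How high does that saddle point stand? The calculation gives a 25.9 kcal/mol barrier at B3LYP-D3(BJ)/def2-SVP in the gas phase, in electronic energy, above the minimum at the reactant end of the path. Beside it stands a 31.4 kcal/mol barrier at ωB97M-V/def2-TZVP//B3LYP-D3(BJ)/def2-SVP in the gas phase, in electronic energy, above the minimum at the reactant end of the path. How far have S7-C3 and O2-C9 moved in bond order there? At the transition state the two forming and breaking bonds stand, on average, at 42% of their change in bond order; under 40% counts as early and over 60% as late, so it is central; the per cent of the stretch measures something else, the place on the way. Which of the two bonds has come further at the saddle point? At the transition state, O2-C9 is further along than S7-C3. Do S7-C3 and O2-C9 change together or one after the other? Along the path O2-C9 changes before S7-C3. How far along the stretch does each bond reach the midpoint of its change? O2-C9 has made half of its change by 27% of the stretch of the path in which the bonds change, and S7-C3 has made half of its change by 50% of that stretch. The path has a single stage. S7-C3 and O2-C9 are the bonds to look at again: once 98% of the stretch of the path in which the bonds change lies behind, the electronic energy at B3LYP-D3(BJ)/def2-SVP in the gas phase has come to 7.5 kcal/mol above the minimum at the reactant end of the path; S7-C3 measures 2.01 Å (bond order 0.85), O2-C9 measures 2.61 Å (0.02). The path goes on beyond the point at 98% of that stretch: the energy there is still 15.8 kcal/mol above the minimum at the product end of the path. The step as drawn has a reaction energy of -8.3 kcal/mol at B3LYP-D3(BJ)/def2-SVP in the gas phase, in electronic energy, between the minima at the two ends of the path.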